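Question: in the reaction `Cl[C:4]([CH:5]=[C:3]=[O:9])=[O:7].C[C:1](c1ccoc1)=[O:10]>>C[C@:1]1(c2ccoc2)[O:7][C:4](Cl)=[CH:5][C:3](=[O:9])[O:10]1`, which bonds are new on the product side, and which are gone?

On the left, the acyl carbon C4 of `[O:9]=[C:3]=[CH:5][C:4](=[O:7])Cl` carries a chlorine atom and a double bond to O7, and next to it stands C5 with one hydrogen. C5 is doubly bonded to C3, the central carbon of a ketene unit that ends in O9. The second molecule, `C[C:1](=[O:10])c1ccoc1`, is a ketone: its carbonyl carbon C1 bears a methyl group and a furan ring, and its carbonyl oxygen is O10.

The step drawn here, read from left to right, is a [4+2] cycloaddition of an alpha-oxoketene with a carbonyl compound to a 1,3-dioxin-4-one.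

On the right stands one molecule, `C[C@@:1]1(c2ccoc2)[O:10][C:3](=[O:9])[CH:5]=[C:4](Cl)[O:7]1`, with a six-membered ring of four carbon atoms and two oxygen atoms. Two new bonds form. O7-C1 forms between the oxygen of the acid chloride and the carbon of the ketone. C3-O10 forms between the ketene carbon and the ketone oxygen. No bond breaks, and what is gone is three double bonds: C1-O10, O7-C4 and C5-C3 each drops to a single bond. C4-C5 rises to a double bond inside the ring, and the chlorine stands on that double bond. C1 is now joined to both O7 and O10 and is drawn as a stereocentre.

A single level serves throughout, B3LYP-D3(BJ)/def2-SVP in the gas phase, for geometries and harmonic frequencies too; both reaction energies are differences between the separate, relaxed molecules of the two sides, product side less reactant side; throughout this class two molecules become one. This step's reaction energy is -16.4 kcal/mol in electronic energy and -12.3 kcal/mol with zero-point energy: a correction of +4.1 kcal/mol. Zero-point energy is what vibrations hold even at absolute zero; two molecules end as one, so free motion has turned into further vibrations, and the product side holds more zero-point energy. Over all 22,029 computed steps in which two molecules become one, whatever their class, none larger than 28 non-hydrogen atoms, around a median of +4.5 kcal/mol, four in five of the corrections lie from +3.4 kcal/mol to +5.6 kcal/mol; for a similar step of a class not counted here: add 4.5 kcal/mol to its electronic reaction energy; margin 1.1 kcal/mol. That count is mostly of cycloadditions, though, and a whole class of any kind can lie outside its margin. For the 473 steps counted in this class alone the correction has a median of +5.1 kcal/mol and spans +4.4 kcal/mol to +6.4 kcal/mol in four cases of five; this step lies under that range. With the class known, add 5.1 kcal/mol to a further step's electronic reaction energy to get the one with zero-point energy, with a margin of 1.3 kcal/mol, as far as that range reaches from the median; the two margins come from how far the corrections scatter; the error of the level itself is in neither. On this step, by the count of molecules alone, -16.4 kcal/mol plus 4.5 kcal/mol gives -11.9 kcal/mol, 0.4 kcal/mol from the computed -12.3 kcal/mol: inside the count's margin of 1.1 kcal/mol. With the class's median instead, -16.4 kcal/mol plus 5.1 kcal/mol makes -11.3 kcal/mol, 1.0 kcal/mol away from the computed -12.3 kcal/mol, inside the class's margin of 1.3 kcal/mol; of the two the rule by the count of molecules lands nearer; since the class's margin is the longer side of the class's range, a step beyond the end nearer the median can still lie inside that margin.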